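We have `C[C:2]1(C)[O:8][CH:1]=[C:4]1c1ccncc1>>C[C:2](C)=[C:4](c1ccncc1)[CH:1]=[O:8]` on the board. The one bond that has to break is O8-C2, and no pair of atoms that starts unbonded ends up bonded. The bonds that remain in the old ring change their drawn character instead: C1-C4 drops to a single bond, C4-C2 rises to a double bond, and O8-C1 rises to a double bond.

The step drawn here, read from left to right, is a four-electron ring opening of a 2H-oxete.

Let us look at what hangs on this skeleton. The reactant's small ring has four atoms, one of them oxygen. O8 is bonded to C1 and C2, and C4 closes the ring between them. C2 carries two methyl groups, C4 carries the pyridine ring, joined through the carbon opposite the nitrogen, and C1 carries a single hydrogen. In the product, the two methyl groups stand on one end of the new C4-C2 double bond, the pyridine ring stands on the other, and C1 with O8 has become an aldehyde group.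

For what comes next, charges are IAO charges and bond orders are Wiberg bond orders in the IAO basis. So we have some questions for the saddle point. How long is O8-C2 there? Do the bonds around the ring keep pace with it, or does one of them run ahead? As the bond opens, where do its electrons go? And where between the two ends does the structure lie?

Take the breaking bond to begin with. The optimised structures have O8-C2 at 1.50 Å at the reactant end of the path and O8-C2 at 2.10 Å at the transition state. That saddle point carries O8-C2 with a bond order of 0.39, and O8-C2 has made 60% of its change in bond order. Turning to the neighbours, we find O8-C1 with a bond order of 1.45, C4-C2 with a bond order of 1.14 and C1-C4 with a bond order of 1.40.

Now the two ends of the breaking bond, beginning with the oxygen. Its charge goes from -0.36 e on O8 at the reactant end of the path to -0.45 e on O8 at the transition state. For the carbon with the two methyl groups, we read 0.26 e on C2 at the reactant end of the path and 0.28 e on C2 at the transition state.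

Where on the road does all this stand? The saddle point is central, and the path runs in one stage.

That leaves the energies. Here the level is B3LYP-D3(BJ)/def2-SVP in the gas phase, energies are told in electronic energy with zero-point energy and a barrier is measured from the minimum at the reactant end of the path, save where something else is named. How high is the climb out of the four-membered ring? The calculation puts it at a barrier of 22.1 kcal/mol at B3LYP-D3(BJ)/def2-SVP in the gas phase, in electronic energy with zero-point energy, above the minimum at the reactant end of the path. And where does the step end, once the ring is open? The step closes with a reaction energy of -19.1 kcal/mol at B3LYP-D3(BJ)/def2-SVP in the gas phase, in electronic energy with zero-point energy, between the minima at the two ends of the path.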